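In the diazo compound `CC[CH:2]=[N+:3]=[N-:1]`, C2 carries an ethyl group and one hydrogen and is doubly bonded to N3, which is doubly bonded to N1; N3 bears the formal positive charge and N1 the formal negative charge. In the alkyne `FC(F)(F)[C:5]#[CH:4]`, C5 carries a trifluoromethyl group, C4 carries one hydrogen, and a triple bond joins C4 to C5. The product is `CC[C@H:2]1[N:3]=[N:1][C:5](C(F)(F)F)=[CH:4]1`. The step drawn here, read from left to right, is a 1,3-dipolar cycloaddition of a diazo compound to an alkyne. Two bonds are new on the product side: C2-C4 forms between the diazo carbon and the hydrogen-bearing alkyne carbon, and N1-C5 forms between the terminal nitrogen and the alkyne carbon that bears the trifluoromethyl group. C2-N3 drops to a single bond and C4-C5 drops to a double bond; no drawn connection between atoms is lost. The product is a five-membered ring of three carbons and two adjacent nitrogens, and it carries no formal charges. C2 now bears the ethyl group, one hydrogen, N3 and C4, and the drawing gives it a defined configuration. C5 bears the trifluoromethyl group, N1 and C4, and C4 bears one hydrogen. The geometries come from B3LYP-D3(BJ)/def2-SVP and stay the same at both levels; electronic energies in the gas phase are used throughout; a reaction energy is the difference between the separate, relaxed molecules of the two sides. At M06-2X/def2-TZVP this step's reaction energy is -59.3 kcal/mol; at ωB97M-V/def2-TZVP it is -63.7 kcal/mol, a shift of -4.4 kcal/mol. Within the class, over 479 counted steps, shifts run from -6.2 kcal/mol to -4.4 kcal/mol in eight cases of ten, with a median of -5.3 kcal/mol; among those counted, this step lies at the upper end of that span. As to a further step of the class, its reaction energy at M06-2X/def2-TZVP less 5.3 kcal/mol stands for the one at ωB97M-V/def2-TZVP; the margin is 0.9 kcal/mol (how far the span above reaches from its median); the margin is on the shift between the two levels alone, not on how accurate either level is. Applied to this step, the rule turns -59.3 kcal/mol into -64.6 kcal/mol (less 5.3 kcal/mol); the value computed at ωB97M-V/def2-TZVP is -63.7 kcal/mol, 0.9 kcal/mol away, inside the margin.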